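Start with the groups on the reacting atoms, as you see them in `OC[c:2]1[n:8][n:4][cH:7][n:1][n:5]1.CO[C:10]#[CH:3]>>CO[C:10]1=[CH:3][C@:2]2(CO)[N:8]=[N:4][C@H:7]1[N:1]=[N:5]2`. The step drawn here, read from left to right, is a Diels-Alder reaction of an azine with an alkyne. The azine is `OC[c:2]1[n:8][n:4][cH:7][n:1][n:5]1`, a six-membered ring of four nitrogens and two carbons; the alkyne is `[CH:3]#[C:10]OC`. What does each reacting carbon carry? In the azine, C2 bears a hydroxymethyl group and C7 a hydrogen; C2 stands between N5 and N8, and C7 between N1 and N4. In the alkyne, C10 bears a methoxy group through its oxygen and C3 a hydrogen. What is new on the product side, `CO[C:10]1=[CH:3][C@:2]2(CO)[N:8]=[N:4][C@H:7]1[N:1]=[N:5]2`? Two bonds form, C2-C3 and C7-C10. You can see that the ring carbon with the hydroxymethyl group is joined to the alkyne carbon with the hydrogen, and the ring carbon with the hydrogen to the alkyne carbon with the methoxy group. Is any bond gone? None breaks as drawn. C3-C10, triple in the alkyne, is a double bond in the product. C2-N5, C2-N8, N1-C7 and N4-C7 each drop to a single bond, and N5-N1 and N8-N4 are double bonds. C2 and C7 are the bridgeheads of a bicycle whose three bridges have two atoms each. One set of geometries, optimised at B3LYP-D3(BJ)/def2-SVP, serves both levels; electronic energies in the gas phase are used throughout; reaction energies are differences between the separate, relaxed molecules of the two sides. From B3LYP/def2-SVP to B3LYP-D3(BJ)/def2-SVP this step's reaction energy goes from -41.8 kcal/mol to -49.5 kcal/mol; that is a shift of -7.7 kcal/mol. Over 182 counted steps of this class, the median shift is -8.8 kcal/mol, with eight of ten between -11.0 kcal/mol and -6.9 kcal/mol; this step, one of those counted, lies inside that span. For a further step in this class, take 8.8 kcal/mol off its reaction energy at B3LYP/def2-SVP to estimate the one at B3LYP-D3(BJ)/def2-SVP, give or take 2.2 kcal/mol, as far as that span reaches from the median; the margin is on the shift between the two levels alone, not on how accurate either level is. On this step: -41.8 kcal/mol less 8.8 kcal/mol gives -50.6 kcal/mol; the value computed at B3LYP-D3(BJ)/def2-SVP is -49.5 kcal/mol, a gap of 1.1 kcal/mol, inside the margin; if the 8.8 kcal/mol is left out, the gap comes to 7.7 kcal/mol.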